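I start with the drawing. One molecule is `C=C/[CH:4]=[N+:1](\C)[CH2-:6]`. C4 carries a vinyl group and a hydrogen, N1 carries a methyl group, and C6 is a bare methylene end. The other molecule is `COC[C:2]#[CH:3]`, with a hydrogen on C3 and a methoxymethyl group on C2. In the second member that molecule is `C1CC1[C:2]#[CH:3]`, with a cyclopropyl group on C2 instead.

The whole reaction, drawn for the methoxymethyl member, is `C=C/[CH:4]=[N+:1](\C)[CH2-:6].COC[C:2]#[CH:3]>>C=C[C@@H:4]1[N:1](C)[CH2:6][C:2](COC)=[CH:3]1`. I commit to the bonds. C4-C3 forms, C6-C2 forms, and a ring of five atoms closes. C4-N1 drops to a single bond, and C2-C3 drops from a triple to a double bond. The one change therefore sits directly on C2, an atom that gains a bond. The methoxymethyl group puts a methylene on C2, with the oxygen one atom further off. The cyclopropyl group puts a ring carbon there.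

The forecaster reasoned that the barrier would fall as the alkyne became a better acceptor. It reasoned that the cyclopropyl group would act as a mild donor and make the alkyne a poorer acceptor. It thought the ether oxygen would pull electron density and make the alkyne a slightly better one. It judged that a branched carbon on C2 would press on the forming C6-C2 bond harder than a methylene. The forecaster expected the methoxymethyl member to have the lower barrier, and it guessed a figure for the gap.

Now the energies. Read every energy as electronic energy at ωB97M-V/def2-TZVP on geometries from B3LYP-D3(BJ)/def2-SVP in the gas phase unless the sentence names something else, and every barrier as measured from the separated molecules. The direction comes first: the blind forecast that the methoxymethyl member would have the lower barrier holds: the barrier in electronic energy above the separated molecules at ωB97M-V/def2-TZVP//B3LYP-D3(BJ)/def2-SVP in the gas phase for the methoxymethyl member, -1.5 kcal/mol, is lower than that for the cyclopropyl member, 1.4 kcal/mol. The blind forecast of 1.0 kcal/mol for the gap by which the methoxymethyl member would lie below the other, both barriers taken in electronic energy above the separated molecules at ωB97M-V/def2-TZVP//B3LYP-D3(BJ)/def2-SVP in the gas phase, came out 1.9 kcal/mol too small, which counts as a hit. For the pair itself, the barrier in electronic energy above the separated molecules at ωB97M-V/def2-TZVP//B3LYP-D3(BJ)/def2-SVP in the gas phase of the cyclopropyl member lies 2.9 kcal/mol above that of the methoxymethyl member.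

I turn to the transition states and take each member alone. The bond orders are of Wiberg's kind, in the IAO basis, at B3LYP-D3(BJ)/def2-SVP. The group stands on C2. The bond to ask about now is C6-C2, and its partner is C4-C3. I want two things for each member: how long the pair is, and how far each bond has come. C4-C3 at the transition state of the methoxymethyl member, 2.45 Å, and C6-C2, 2.43 Å, are about the same. C6-C2 and C4-C3 are about equally far along at the transition state of the methoxymethyl member.

Now the cyclopropyl member, with the same two questions. C4-C3 at the transition state of the cyclopropyl member, 2.44 Å, is longer than C6-C2, 2.40 Å. At the transition state of the cyclopropyl member, C6-C2 and C4-C3 are about equally far along.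

I set the two side by side. The two members are about the same in the C4-C3 distance, the C6-C2 distance, the share of its change in bond order that C4-C3 has made and the share of its change in bond order that C6-C2 has made, all at the transition state. And the place on the path? The transition state is early in both members.

Where does the step end? The reaction energy in electronic energy between the separate, relaxed molecules of the two sides at ωB97M-V/def2-TZVP//B3LYP-D3(BJ)/def2-SVP in the gas phase for the cyclopropyl member, -82.8 kcal/mol, is higher than that for the methoxymethyl member, -84.4 kcal/mol.

One pair of barriers remains, taken on the geometry's own footing. The barrier in electronic energy above the separated molecules at B3LYP-D3(BJ)/def2-SVP in the gas phase for the cyclopropyl member, -0.2 kcal/mol, is higher than that for the methoxymethyl member, -3.2 kcal/mol.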